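I start with the drawing: `C[CH2:1][OH:5].Clc1ccccc1[C:2](C1CC1)=[O:7]>>C[CH:1]=[O:5].Clc1ccccc1[C@@H:2](C1CC1)[OH:7]`. C1 bears a methyl group, H1 and O5. O5 bears H5. C2 bears O7, a cyclopropyl ring and a benzene ring. That benzene ring carries a chlorine on the atom next to the one joined to C2. I commit to the bookkeeping now. H1-C1 breaks and H1-C2 forms. O5-H5 breaks and H5-O7 forms. C1-O5 rises to a double bond. C2-O7 drops to a single bond.

The step drawn here, read from left to right, is an uncatalysed transfer of two hydrogens from an alcohol to a carbonyl group.

What should the structures lead one to expect? The forecaster reasoned that no metal or acid would polarize the carbonyl group. It expected the carbon-hydrogen bond to stretch toward C2 while the proton hopped between the oxygens. It thought the aryl ring and the cyclopropyl group would stabilize the carbonyl group and resist pyramidalization at C2. It judged that the chlorine should help only slightly. The forecaster reasoned that the ketone would draw stabilization from two carbon substituents and from conjugation. It expected acetaldehyde to have only one alkyl group on its carbonyl. It concluded that trading the ketone for the aldehyde should cost energy.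

Now I want a number. From here on, unless the sentence names something else, read every energy as electronic energy at ωB97M-V/def2-TZVP on geometries from B3LYP-D3(BJ)/def2-SVP in the gas phase and every barrier as measured from the separated molecules. I begin from the bare electronic energy, and the calculation finds a barrier of 27.3 kcal/mol at ωB97M-V/def2-TZVP//B3LYP-D3(BJ)/def2-SVP in the gas phase, in electronic energy, above the separated molecules. The blind forecast of 40.0 kcal/mol for the barrier in electronic energy above the separated molecules at ωB97M-V/def2-TZVP//B3LYP-D3(BJ)/def2-SVP in the gas phase came out 12.7 kcal/mol too high.

I settle that and change the kind of energy. Zero-point energy brings me to a barrier of 24.2 kcal/mol at ωB97M-V/def2-TZVP//B3LYP-D3(BJ)/def2-SVP in the gas phase, in electronic energy with zero-point energy, above the separated molecules. Enthalpy comes next, with a barrier of 23.4 kcal/mol at ωB97M-V/def2-TZVP//B3LYP-D3(BJ)/def2-SVP in the gas phase, in enthalpy, above the separated molecules. I move on to free energy and write down a barrier of 37.2 kcal/mol at ωB97M-V/def2-TZVP//B3LYP-D3(BJ)/def2-SVP in the gas phase, in free energy (harmonic, 1 atm), above the separated molecules. I treat the low modes differently and reach a barrier of 37.6 kcal/mol at ωB97M-V/def2-TZVP//B3LYP-D3(BJ)/def2-SVP in the gas phase, in free energy (low modes after Grimme, 1 atm), above the separated molecules.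

One setting remains. For a dissolved species, the standard state is the fixed concentration to which its free energy is referred. The harmonic treatment now stands at a barrier of 35.3 kcal/mol at ωB97M-V/def2-TZVP//B3LYP-D3(BJ)/def2-SVP in the gas phase, in free energy (harmonic, 1 M), above the separated molecules. The low-mode treatment stands at a barrier of 35.7 kcal/mol at ωB97M-V/def2-TZVP//B3LYP-D3(BJ)/def2-SVP in the gas phase, in free energy (low modes after Grimme, 1 M), above the separated molecules.

Where does the step lead? I look at the ends of the path. The geometry method assigns a reaction energy of 4.7 kcal/mol at B3LYP-D3(BJ)/def2-SVP in the gas phase, in electronic energy, between the minima at the two ends of the path. The path also carries a reaction energy of 2.7 kcal/mol at ωB97M-V/def2-TZVP//B3LYP-D3(BJ)/def2-SVP in the gas phase, in electronic energy, between the minima at the two ends of the path. The molecules end with a reaction energy of 3.3 kcal/mol at ωB97M-V/def2-TZVP//B3LYP-D3(BJ)/def2-SVP in the gas phase, in electronic energy, between the separate, relaxed molecules of the two sides. The blind forecast of 6.0 kcal/mol for the reaction energy in electronic energy between the separate, relaxed molecules of the two sides at ωB97M-V/def2-TZVP//B3LYP-D3(BJ)/def2-SVP in the gas phase came out 2.7 kcal/mol too high.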